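One group separates these two reactions. The thiol `CC1(S)CC1` carries a methyl group on the cyclopropane carbon that bears the sulfur, and the thiol `COCC1(S)CC1` carries a methoxymethyl group on that same carbon. Everything else is shared, down to the other reactant, `[O-][O+]=C1CCC1`. The methyl reaction, with labels on the reacting atoms, is drawn as `C1C[C:4](=[O+:3][O-:1])C1.CC1([SH:8])CC1>>CC1([S:8][C:4]2([O:3][OH:1])CCC2)CC1`, and the methoxymethyl reaction as `C1C[C:4](=[O+:3][O-:1])C1.COCC1([SH:8])CC1>>COCC1([S:8][C:4]2([O:3][OH:1])CCC2)CC1`.

Before any number, the drawing has to be read. Two bonds form, C4-S8 and O1-H8, and one breaks, S8-H8. C4-O3 drops to a single bond. The changed group sits on the carbon next to S8, an atom that belongs to two of those three forming and breaking bonds. The group therefore stands on no reacting atom itself, but one atom away from one.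

What has to be known? Does a change at that distance reach the barrier at all? If it does, which bonds differ at the transition state, and does the end of the step differ too?

A barrier needs a stated convention before it can be weighed: the level is ωB97M-V/def2-TZVP//B3LYP-D3(BJ)/def2-SVP in the gas phase, the energies are given in electronic energy and a barrier is counted from the separated molecules, unless something else is named. Across this pair, from the methoxymethyl member to the methyl member the barrier in electronic energy above the separated molecules at ωB97M-V/def2-TZVP//B3LYP-D3(BJ)/def2-SVP in the gas phase goes up by 1.8 kcal/mol, from -7.2 kcal/mol to -5.4 kcal/mol.

An energy says nothing about where the atoms stand, so each transition state has to be inspected. Start at the sulfur, one atom from the change. How long is its new bond to C4? C4-S8 at the transition state of the methyl member, 2.69 Å, is shorter than that bond at the transition state of the methoxymethyl member, 2.77 Å. Then the bond that the same sulfur is giving up: what does S8-H8 measure? S8-H8 at the transition state of the methyl member, 1.45 Å, is shorter than that bond at the transition state of the methoxymethyl member, 1.49 Å. The hydrogen has to arrive somewhere, and its old bond alone leaves that open. How close has it come to O1? O1-H8 at the transition state of the methyl member, 1.57 Å, is longer than that bond at the transition state of the methoxymethyl member, 1.48 Å.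

Progress along a bond needs a yardstick of its own. The bond orders are of Wiberg's kind, in the IAO basis, at B3LYP-D3(BJ)/def2-SVP. Where do the two saddle points stand on the path? The transition state is early in both members, and the two members are about the same in the mean share of their change in bond order that the three forming and breaking bonds have made and the synchronicity, all at the transition state. Within each member, which bonds keep level with which? At the transition state of the methyl member, O1-H8 and S8-H8 are about equally far along. O1-H8 and S8-H8 are about equally far along at the transition state of the methoxymethyl member, and S8-H8 and C4-S8 are about equally far along at the transition state of the methoxymethyl member.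

Where does the step end? The reaction energy in electronic energy between the separate, relaxed molecules of the two sides at ωB97M-V/def2-TZVP//B3LYP-D3(BJ)/def2-SVP in the gas phase for the methoxymethyl member, -52.1 kcal/mol, is lower than that for the methyl member, -50.0 kcal/mol. A sceptic also asks for the second set of barriers in the calculation. The barrier in electronic energy above the separated molecules at B3LYP-D3(BJ)/def2-SVP in the gas phase for the methoxymethyl member, -13.4 kcal/mol, is lower than that for the methyl member, -11.2 kcal/mol.

Does the C4-S8 distance at the transition state go along with the barrier in this pair?

In this pair the lower barrier in electronic energy above the separated molecules at ωB97M-V/def2-TZVP//B3LYP-D3(BJ)/def2-SVP in the gas phase goes with the longer C4-S8 distance at the transition state.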